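`C[C:10](=[O:7])[CH:2]=[C:3]=[O:6].FC(F)(F)[C:4]#[CH:5]>>C[c:10]1[o:7][cH:5][c:4](C(F)(F)F)[c:3](=[O:6])[cH:2]1`

`Cl[C:10]([CH:2]=[C:3]=[O:6])=[O:7].FC(F)(F)[C:4]#[CH:5]>>FC(F)(F)[c:4]1[c:3](=[O:6])[cH:2][c:10](Cl)[o:7][cH:5]1`

Taken from left to right as drawn, the one reaction is a [4+2] cycloaddition of an alpha-oxoketene with an alkyne to a 4H-pyran-4-one and so is the other.

One swap separates the two: the methyl member has a methyl group on C10, and the chloro member has a chlorine atom there. The left-hand side of both members holds two separate molecules. One is an open chain: C10 carries O7 as a carbonyl oxygen and is singly bonded to C2, C2 is doubly bonded to C3, and C3 is doubly bonded to O6. The other is an alkyne with a triple bond between C4 and C5 and a trifluoromethyl group on C4. The right-hand side of both is one molecule with a six-membered ring. Its ring atoms, in order, are O7, C5, C4, C3, C2 and C10, and O6 stands outside the ring on C3. Two bonds form, O7-C5 and C3-C4, and no bond breaks as drawn. O7-C10 drops to a single bond, C2-C3 drops to a single bond, C5-C4 drops to a double bond, and C10-C2 rises to a double bond. The swapped group sits on C10 on both sides. C10 is an atom of O7-C10 and C10-C2, stands next to O7, an end of the new O7-C5 bond, and lies two bonds from C3, an end of the new C3-C4 bond.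

Only the medium changes; the reaction energies stay electronic and at B3LYP-D3(BJ)/def2-SVP; a reaction energy is, for both members, the difference between the separate, relaxed molecules of the two sides, left-hand side subtracted from right-hand side; the four numbers rest on the structures optimised in the gas phase; reaction energies are ranked with their signs, the more negative being the lower, and not ranked at 1.0 kcal/mol or less apart.

In the gas phase, -68.6 kcal/mol is computed as the reaction energy of the methyl member, -54.7 kcal/mol as that of the chloro member: a difference of 13.9 kcal/mol, and the methyl member lies lower.

Taken in a conductor-like polarizable continuum model of acetonitrile, the reaction energy is -69.0 kcal/mol in the methyl member's case and -54.9 kcal/mol in the chloro member's; the difference comes to 14.1 kcal/mol, and the lower value belongs to the methyl member.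

On paper, the chloro member's reaction forwards and the methyl member's backwards add up to an exchange, whose energy is the chloro member's reaction energy less the methyl member's.

The step from the gas phase to the conductor-like model of acetonitrile changes the reaction energy of the methyl member by -0.4 kcal/mol and that of the chloro member by -0.2 kcal/mol; the difference reads +13.9 kcal/mol in the gas phase and +14.1 kcal/mol in the conductor-like model of acetonitrile and so changes by 0.2 kcal/mol.

The count for this class covers 333 pairs built from 229 reactions: this change of medium shifts a reaction energy by 0.9 kcal/mol and the difference within a pair by 0.4 kcal/mol, median sizes; in eight pairs out of ten the difference changes by at most 1.1 kcal/mol; a lower member can be named in the gas phase in 217 pairs: in the conductor-like model of acetonitrile the same member is lower in 196, the other in 1, and the call is too close in 20; that count includes this pair.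

For one more pair from the class, estimate the difference in the conductor-like model of acetonitrile by the one in the gas phase; eight times out of ten the two lie within 1.1 kcal/mol; in 196 of the 217 ranked pairs the lower member stays the same; for a single reaction energy the median shift is 0.9 kcal/mol, two times the difference's 0.4 kcal/mol or more; whether the continuum model is right in itself, these counts do not say.

Held against that rule, this pair's difference changes by 0.2 kcal/mol, within the rule's 1.1 kcal/mol; and the methyl member keeps the lower reaction energy from the gas phase to the conductor-like model of acetonitrile.

How often such an estimate holds was counted on some computed cases of the class; for further cases it may hold less often.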